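Read the drawing first: `CO[C:8](=O)[C@@:1]1(C)[CH:4]=[CH:7][C:6](CC#N)=[CH:3]1>>CO[C:8](=O)[C@H:3]1[C:1](C)=[CH:4][CH:7]=[C:6]1CC#N`. The ring is five-membered. C1 is quaternary: it carries a methyl group and the ester group, attached through the carbonyl carbon C8. The ring neighbours of C1 are C3 and C4. C3 carries one hydrogen and is double-bonded to C6, which holds the cyanomethyl group. C4 is double-bonded to C7. So C8-C1 breaks and C8-C3 forms. C1-C4 rises to a double bond, and so does C6-C7. C3-C6 drops to a single bond, and so does C7-C4. In the product C3 bears the ester group and a hydrogen, and the methyl group sits on a double-bonded C1.

As drawn, from left to right, this step is a [1,5]-sigmatropic shift of an acyl group around a cyclopentadiene ring.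

The forecaster reasoned that the carbonyl pi system should accept electron density from the diene in a bridging transition state. It reasoned that this should ease the shift relative to that of an alkyl group. It also expected a carbon-carbon bond to be largely broken at the transition state. The forecaster concluded that the barrier should stand above that of a hydrogen shift. For the two ends, the forecaster reasoned that a methyl group on a double bond at C1 should give a more substituted diene. It thought that losing the quaternary centre at C1 should help as well. It expected the step to run downhill.

Now the height of the climb. Energies are given in electronic energy at ωB97M-V/def2-TZVP//B3LYP-D3(BJ)/def2-SVP in the gas phase and a barrier is counted from the reactant at its lowest located minimum, unless something else is named. The saddle point sits at a 31.0 kcal/mol barrier at ωB97M-V/def2-TZVP//B3LYP-D3(BJ)/def2-SVP in the gas phase, in electronic energy, above the reactant at its lowest located minimum. The blind forecast of 27.0 kcal/mol for the barrier in electronic energy above the reactant at its lowest located minimum at ωB97M-V/def2-TZVP//B3LYP-D3(BJ)/def2-SVP in the gas phase came out 4.0 kcal/mol too low.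

Next, the kind of energy. Zero-point energy brings a 29.7 kcal/mol barrier at ωB97M-V/def2-TZVP//B3LYP-D3(BJ)/def2-SVP in the gas phase, in electronic energy with zero-point energy, above the reactant at its lowest located minimum. Enthalpy comes to a 29.6 kcal/mol barrier at ωB97M-V/def2-TZVP//B3LYP-D3(BJ)/def2-SVP in the gas phase, in enthalpy, above the reactant at its lowest located minimum. Free energy gives a 30.1 kcal/mol barrier at ωB97M-V/def2-TZVP//B3LYP-D3(BJ)/def2-SVP in the gas phase, in free energy (harmonic, 1 atm), above the reactant at its lowest located minimum. Going from electronic energy to free energy (harmonic, 1 atm) at B3LYP-D3(BJ)/def2-SVP in the gas phase moves the barrier, counted from the reactant at its lowest located minimum, by 0.9 kcal/mol: the two values count as about the same.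

The low-mode treatment after Grimme places each vibration's entropy between that of a harmonic oscillator and that of a free rotor, the softer the vibration the closer to the rotor, while zero-point energy and enthalpy stay harmonic. This treatment gives a 29.9 kcal/mol barrier at ωB97M-V/def2-TZVP//B3LYP-D3(BJ)/def2-SVP in the gas phase, in free energy (low modes after Grimme, 1 atm), above the reactant at its lowest located minimum. Going from electronic energy to free energy (low modes after Grimme, 1 atm) at B3LYP-D3(BJ)/def2-SVP in the gas phase lowers the barrier, counted from the reactant at its lowest located minimum, by 1.1 kcal/mol. The standard state comes last in this line: the harmonic count stands at a 30.1 kcal/mol barrier at ωB97M-V/def2-TZVP//B3LYP-D3(BJ)/def2-SVP in the gas phase, in free energy (harmonic, 1 M), above the reactant at its lowest located minimum, and the low-mode count at a 29.9 kcal/mol barrier at ωB97M-V/def2-TZVP//B3LYP-D3(BJ)/def2-SVP in the gas phase, in free energy (low modes after Grimme, 1 M), above the reactant at its lowest located minimum.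

Where does the count start? The path itself begins at a minimum of its own, and that start carries a 31.0 kcal/mol barrier at ωB97M-V/def2-TZVP//B3LYP-D3(BJ)/def2-SVP in the gas phase, in electronic energy, above the minimum at the reactant end of the path.

Now where the step leads. The step has a reaction energy of -3.5 kcal/mol at ωB97M-V/def2-TZVP//B3LYP-D3(BJ)/def2-SVP in the gas phase, in electronic energy, between the reactant and the product, each at its lowest located minimum. The blind forecast of -4.0 kcal/mol for the reaction energy in electronic energy between the reactant and the product, each at its lowest located minimum at ωB97M-V/def2-TZVP//B3LYP-D3(BJ)/def2-SVP in the gas phase came out 0.5 kcal/mol too low, which counts as a hit. The path shows a reaction energy of -4.0 kcal/mol at ωB97M-V/def2-TZVP//B3LYP-D3(BJ)/def2-SVP in the gas phase, in electronic energy, between the minima at the two ends of the path. The calculation also has a reaction energy of -5.8 kcal/mol at B3LYP-D3(BJ)/def2-SVP in the gas phase, in electronic energy, between the minima at the two ends of the path.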